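`O=c1o[cH:2][cH:5][cH:3][cH:4]1.Cc1ccc([CH:7]=[CH2:8])cc1>>Cc1ccc([C@H:7]2[C@@H:4]3C(=O)O[C@@H:2]([CH:5]=[CH:3]3)[CH2:8]2)cc1`

`O=c1o[cH:2][cH:5][cH:3][cH:4]1.c1ccc([CH:7]=[CH2:8])nc1>>O=C1O[C@H:2]2[CH:5]=[CH:3][C@@H:4]1[C@H:7](c1ccccn1)[CH2:8]2`

The pair shown is made of two reactions of a single class: each time, from left to right as drawn, a Diels-Alder reaction of a 2-pyrone with an alkene.

One thing differs between the two drawings: the group on C7 is a 4-methylphenyl ring in the 4-methylphenyl member and a 2-pyridyl ring in the 2-pyridyl member. The left-hand side of each member holds two separate molecules: the pyrone, with ring carbons C2, C5, C3 and C4, and an alkene made of C7 and C8, where C8 is a bare methylene end. The right-hand side of each member holds one bridged bicyclic molecule.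

For both members, two bonds form: C4-C7 and C2-C8. C7-C8 drops to a single bond. C4-C3 drops to a single bond. C5-C2 drops to a single bond. C3-C5 rises to a double bond. Nothing breaks: every pair of atoms bonded on the left is still bonded on the right.

The changed group sits directly on C7, one of the atoms whose bonds change, on both sides of the arrow. On the left, C7 is an alkene carbon. On the right, C7 is a saturated ring carbon bonded to C4 and C8. Inside the group, the 4-methylphenyl member has its methyl group on the ring carbon opposite the attachment to C7. The 2-pyridyl member has its ring nitrogen next to the carbon attached to C7.

Both reaction energies are defined alike: the difference between the separate, relaxed molecules of the two sides, with the left-hand side subtracted; the four numbers rest on the structures optimised at B3LYP-D3(BJ)/def2-SVP, on which the harmonic frequencies are computed at the same level; the level B3LYP-D3(BJ)/def2-SVP and the gas phase are common to the four reaction energies; lower means more negative or less positive, and a lower member is named only where the two differ by more than 1.0 kcal/mol; each free energy is that of ideal gases at 1 atm and 298.15 K; where two molecules become one, the free motion of two is traded for vibration in one, and the entropy so lost puts the reaction energy in free energy above the electronic one.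

In electronic energy, -23.3 kcal/mol is computed as the reaction energy of the 4-methylphenyl member, -24.3 kcal/mol as that of the 2-pyridyl member; neither is named as the lower, since 1.0 kcal/mol is too close to call.

The reaction energies in free energy are -4.6 kcal/mol (the 4-methylphenyl member) and -6.1 kcal/mol (the 2-pyridyl member); the two differ by 1.5 kcal/mol, with the 2-pyridyl member the lower.

The 2-pyridyl member's reaction energy less the 4-methylphenyl member's equals the energy of an exchange on paper, in which the 2-pyridyl member's reaction runs forwards and the 4-methylphenyl member's backwards.

From electronic energy to free energy, +18.7 kcal/mol is the shift of the 4-methylphenyl member's reaction energy and +18.2 kcal/mol that of the 2-pyridyl member's; the difference reads -1.0 kcal/mol in electronic energy and -1.5 kcal/mol in free energy and so changes by 0.5 kcal/mol.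

From 125 reactions of this class 178 pairs were formed and counted: the median sizes are 18.7 kcal/mol for the shift of a reaction energy and 0.3 kcal/mol for the change of a difference; in eight pairs out of ten the change stays at 0.7 kcal/mol or less; 124 pairs can be ranked in electronic energy, and in free energy the ranking is unchanged in 109, reversed in none and lost, as too close, in 15; the pairs counted for the class include this pair.

On a further pair from this class, the difference in electronic energy is kept as the estimate in free energy, with 0.7 kcal/mol either way covering eight cases out of ten; the lower member stays the lower in 109 of 124 pairs that can be ranked; one reaction energy alone shifts by 18.7 kcal/mol in the median, at least double the 0.3 kcal/mol of a difference; the counts compare one setting with the other and give no verdict on the harmonic treatment.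

In this pair the difference changes by 0.5 kcal/mol, within the rule's 0.7 kcal/mol; the call is too close in electronic energy; in free energy the lower reaction energy belongs to the 2-pyridyl member.

How often such an estimate holds was counted on some computed cases of the class; for further cases it may hold less often.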